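`[Au+:1]<-1(<-[C:4](c2c(cc(cc2)/C=C/C(Nc2cc(Cl)ccc2)=O)[NH2:5])#[C:3]1C)<-[P:2](c1ccccc1)(c1ccccc1)c1ccccc1`

A: The methyl group on C3, the central benzene ring and the amide chain with its chlorophenyl ring appear on both sides of the step.

B: Here it is: `[Au+:1]<-1(<-[C:4](c2c(cc(cc2)/C=C/C(Nc2cc(Cl)ccc2)=O)[NH2:5])#[C:3]1C)<-[P:2](c1ccccc1)(c1ccccc1)c1ccccc1>>[Au:1]([C:4]1=[C:3]([NH2+:5]c2c1ccc(c2)/C=C/C(=O)Nc1cccc(Cl)c1)C)<-[P:2](c1ccccc1)(c1ccccc1)c1ccccc1`

A: What sits on the metal?

B: The ligands on Au1 at the start include triphenylphosphine. Beside it, Au1 holds the alkyne C4-C3 side-on.

A: And the step itself?

B: The step is the attack of an ortho heteroatom on an aryl alkyne bound to gold.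

A: Which atoms change partners?

B: In the drawing C3-N5 forms, and Au1-C3 breaks. The neural network potential OrbMol v2 supplied both geometries and energies.

A: What is the charge?

B: The complex carries one positive charge, and the counterion was left out.

A: The forecaster was given the structures, the type of step, the method and a remark on the start, but no number. The forecaster took the phosphine as a strong donor that held the metal linear and tempered the pull on the bound alkyne. It reasoned that the alkyne had to slip from side-on toward a single bond at C4, leaving C3, the carbon with the methyl group, exposed. It rated N5 a weak nucleophile, its lone pair shared with the ring, and judged the endo closure strained, with a poor approach to C3. It gave the acrylamide arm, para to the alkyne and meta to the amine, only a faint pull on N5, and it settled on a moderate barrier. It saw the product gaining a metal-vinyl bond and a new carbon-nitrogen bond while losing the aniline conjugation and holding charge on an acidic ammonium, and it called the step only modestly downhill. It pictured a mid-to-late saddle point, with N5 well on its way to C3 and Au1-C3 stretched as the metal slipped to C4.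

B: After the step, C3, C4, N5 and two carbons of the benzene ring form a new ring, with Au1 on C4 and the methyl group on C3, and N5 carries two hydrogens.

A: What did the calculation find for the bonds that change?

B: C3-N5 is 2.32 Å at the saddle and 1.52 Å after the step. Before the step Au1-C3 is 2.29 Å, at the transition state 2.71 Å, after the step 3.06 Å.

A: And Au1-C4?

B: Au1-C4 is 2.30 Å before the step, 2.11 Å in the transition structure and 2.07 Å after the step. The angle Au1-C4-C3 is 74° before the step, 105° in the transition state and 127° after the step.

A: The alkyne carbons?

B: C4-C3 moves from 1.23 Å before the step to 1.26 Å at the saddle point and to 1.33 Å after the step.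

A: And the phosphine?

B: Au1-P2 stands at 2.30 Å in the transition state, against 2.29 Å before the step and 2.32 Å after the step. The angle P2-Au1-C4 passes from 177° at the transition state to 179° after the step.

A: What about the energies?

B: OrbMol v2 imitates ωB97M-V/def2-TZVPD, and a small network trained at that level on similar steps corrected its electronic energies. Zero-point energy is left out of the electronic energies. Gas-phase electronic energy is meant, measured from the starting form. The path takes a climb of 15.9 kcal/mol to the saddle point. A single starting conformer lies behind the barrier. The second minimum sits 5.0 kcal/mol below the first.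

A: How did the forecast fare?

B: On the barrier the forecaster offered 15.0 kcal/mol, which is 0.9 kcal/mol too low. The guess for end minus start, -8.0 kcal/mol, proved 3.0 kcal/mol too low. The guess of 2.02 Å for C3-N5 in the transition state turned out 0.30 Å too short. For Au1-C3 at the saddle the guess was 2.70 Å, 0.01 Å too short.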